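On seeing `C#CC1CC1` next to `C1=CCCC=1`, the forecaster thought of a methylene carbon swinging from one end of a three-carbon chain to the other. Let us put the labelled reaction on the board, `C1[CH2:5][CH:3]1[C:8]#[CH:1]>>C1[CH2:5][CH:1]=[C:8]=[CH:3]1`, and read it together. C5 is a ring methylene joined to C3. C3 carries the alkyne through C8, and C1 is the terminal alkyne carbon with H1 on it. In the product C5 is joined to C1, and C8 sits between two double bonds inside a five-membered ring. The three-membered ring is gone. What has to happen is plain from the drawing: C3-C5 breaks and C1-C5 forms. The atoms C1, C8, C3 and C5 are the ones that take part.

Now the forecast. The forecaster reasoned that opening the small ring should make the stretching of the old bond cheaper. It reasoned also that the cumulated unit of the product would be bent away from the linear shape it would like, and that the saddle point should already pay for much of that bending. The forecaster pictured a long journey for the migrating carbon, with poor orbital overlap expected on the way. The forecaster concluded that the barrier should lie above that of ordinary pericyclic steps. The forecaster judged the product to be high in energy, so it expected a transition state that looks like the product. The old bond should then be stretched well past its normal length, and the new bond was expected to be somewhat longer still.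

We turn to the geometry. At the outset the optimised structure has C3-C5 measuring 1.52 Å at the reactant end of the path. At the saddle point we find C3-C5 measuring 1.88 Å at the transition state. On this distance, the forecast of 2.05 Å for C3-C5 came out 0.17 Å too long. The other contact of C5 is the one to C1, and here the calculation finds C1-C5 measuring 2.03 Å. The forecast of 2.20 Å for C1-C5 came out 0.17 Å too long. Once the five-membered ring is closed, we have C1-C5 measuring 1.51 Å at the product end of the path.

How far along are the two bonds electronically? A word on conventions: bond orders are Wiberg bond orders in the IAO basis and charges are IAO charges, at B3LYP-D3(BJ)/def2-SVP. The saddle point shows a bond order of 0.39 for C3-C5 at the transition state and a bond order of 0.40 for C1-C5. In terms of progress, C3-C5 has made 60% of its change in bond order, and C1-C5 has made 38% of its change in bond order. We also note that on average the two forming and breaking bonds stand at 49% of their change in bond order. As for where the saddle point stands between the two ends, the blind forecast that the transition state would be late does not hold: this is a central transition state.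

That leaves the height of the climb. Our convention for energies: unless something else is named, an energy here is an electronic energy at ωB97M-V/def2-TZVP on geometries from B3LYP-D3(BJ)/def2-SVP in the gas phase, and a barrier is counted from the minimum at the reactant end of the path. The product end comes with a 31.7 kcal/mol reaction energy in electronic energy between the minima at the two ends of the path at ωB97M-V/def2-TZVP//B3LYP-D3(BJ)/def2-SVP in the gas phase. For the saddle point we get a barrier in electronic energy above the minimum at the reactant end of the path at ωB97M-V/def2-TZVP//B3LYP-D3(BJ)/def2-SVP in the gas phase that comes to 77.1 kcal/mol. The blind forecast of 42.0 kcal/mol for the barrier in electronic energy above the minimum at the reactant end of the path at ωB97M-V/def2-TZVP//B3LYP-D3(BJ)/def2-SVP in the gas phase came out 35.1 kcal/mol too low.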